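The forecaster had the drawn structures, the list of bonds that change, and the level and medium in front of it; it had no energy, no distance and no bond order. The starting material is `C=C/C=C\C=C\c1ccc(Br)cc1`, a chain of three double bonds that carries a bromophenyl group at one end and stops in a plain methylene at the other. The product is `Brc1ccc([C@@H]2C=CC=CC2)cc1`, a six-membered ring with two double bonds. With labels the step is `Brc1ccc(/[CH:7]=[CH:1]/[CH:2]=[CH:3]\[CH:9]=[CH2:6])cc1>>Brc1ccc([C@H:7]2[CH2:6][CH:9]=[CH:3][CH:2]=[CH:1]2)cc1`. One bond is made: C6-C7 forms and closes the ring. No bond is marked as breaking. In the drawing C6-C9, C3-C2 and C1-C7 each drop to a single bond, while C9-C3 and C2-C1 each rise to a double bond.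

The forecaster reasoned that six electrons would shift around the closing ring in one motion. It thought that the aryl group on C7 would steady the delocalised transition state somewhat by extending the conjugated system. The forecaster judged that the bromine should matter little, being remote from the reacting carbons. It expected the methylene end and a freely turning aryl group to leave the approach of the two ends open. The barrier should then sit close to that of the unsubstituted triene, perhaps somewhat below it. For the new bond, the forecaster expected a long contact at the transition state, well short of a finished single bond yet inside mere touching distance. It thought the reshuffling of the double bonds would be about midway at that point, so that the transition state should be central.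

Now the calculation, beginning with geometry. The optimised saddle point has a C6-C7 distance of 2.28 Å at the transition state, against a C6-C7 distance of 1.54 Å at the product end of the path. On that distance, the blind forecast of 2.20 Å for C6-C7 at the transition state came out 0.08 Å too short, which counts as a hit.

The climb needs a convention before any value: barriers are counted from the minimum at the reactant end of the path; unless something else is named they are given in electronic energy, in the gas phase, at ωB97M-V/def2-TZVP//B3LYP-D3(BJ)/def2-SVP. Across the functionals tried on the same geometries, the barrier in electronic energy above the minimum at the reactant end of the path in the gas phase, always with the saddle point and the minima on both sides as optimised at B3LYP-D3(BJ)/def2-SVP, comes to 18.8 kcal/mol at B3LYP-D3(BJ)/def2-SVP, 19.2 kcal/mol at B3LYP-D3(BJ)/def2-TZVP, 21.3 kcal/mol at M06-2X/def2-TZVP, 21.7 kcal/mol at ωB97X-D/def2-TZVP and 21.3 kcal/mol at ωB97M-V/def2-TZVP. The blind forecast of 28.5 kcal/mol for the barrier in electronic energy above the minimum at the reactant end of the path at ωB97M-V/def2-TZVP//B3LYP-D3(BJ)/def2-SVP in the gas phase came out 7.2 kcal/mol too high. The ring closure ends with a reaction energy in electronic energy between the minima at the two ends of the path at ωB97M-V/def2-TZVP//B3LYP-D3(BJ)/def2-SVP in the gas phase that comes to -23.8 kcal/mol.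

What remains is how far the bonds have come at the top of the climb. A word on definitions: the charges are IAO charges and the bond orders are of Wiberg's kind, in the IAO basis, at B3LYP-D3(BJ)/def2-SVP. The new contact appears as C6-C7 with a bond order of 0.40 at the transition state, and C6-C7 stands at 39% of its change in bond order. Among the bonds drawn double in the triene, the computed structure has C6-C9 with a bond order of 1.47, C3-C2 with a bond order of 1.39 and C1-C7 with a bond order of 1.37. The two drawn single in the triene come out as C9-C3 with a bond order of 1.45 and C2-C1 with a bond order of 1.48. As for the course of the path, the path runs in one stage. Concerning where the saddle point lies along it, the blind forecast that the transition state would be central does not hold: the saddle point is early.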